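The forecaster could see the structures, the bonds that change, the level and the medium, and could see no number of the calculation. The reaction as drawn is `COC(=O)[N-:1][N+:4](C)=[CH2:9].O=C(C(F)(F)F)[CH:8]=[CH2:3]>>COC(=O)[N:1]1[N:4](C)[CH2:9][CH2:3][C@H:8]1C(=O)C(F)(F)F`. The step drawn here, read from left to right, is a 1,3-dipolar cycloaddition of an azomethine imine to an alkene. Partner A is `[CH2:9]=[N+:4](C)[N-:1]C(=O)OC`, which bears N1, N4 and C9, and partner B is `[CH2:3]=[CH:8]C(=O)C(F)(F)F`, which bears C3 and C8. In partner A, N1 carries the ester group and a formal negative charge. N4 carries a formal positive charge, a methyl group and a double bond to the methylene carbon C9. In partner B, C3 is the terminal methylene carbon of the double bond, and C8 carries the trifluoroacetyl group. Two bonds form, C9-C3 and N1-C8. The product holds a five-membered ring.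

The forecaster reasoned that the ester group on N1 would pull electron density out of partner A. Partner A should therefore act largely through its empty orbital, with the largest lobe expected on C9. The filled orbital of partner B was expected to be concentrated on C3, probably wrongly: in such an enone C3 is the electrophilic end, and the filled π orbital is shared fairly evenly between C3 and C8. The forecaster concluded that C9-C3 should form ahead of N1-C8 and be the shorter bond at the transition state. Both partners would be electron-poor, so the forecaster judged the orbital matching to be only moderate. The forecaster argued that both partners would be small and that two new single bonds should make the step strongly exothermic. It concluded that the transition state should come early with both new bonds still long. It guessed a barrier in electronic energy and a length for each of the two forming bonds.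

How high is the barrier? Energies are given in electronic energy at ωB97M-V/def2-TZVP//B3LYP-D3(BJ)/def2-SVP in the gas phase and a barrier is counted from the separated molecules, unless something else is named. The calculation gives a 7.9 kcal/mol barrier at ωB97M-V/def2-TZVP//B3LYP-D3(BJ)/def2-SVP in the gas phase, in electronic energy, above the complex of the two partners. The same saddle point has a -0.1 kcal/mol barrier at ωB97M-V/def2-TZVP//B3LYP-D3(BJ)/def2-SVP in the gas phase, in electronic energy, above the separated molecules. The blind forecast of 14.0 kcal/mol for the barrier in electronic energy above the separated molecules at ωB97M-V/def2-TZVP//B3LYP-D3(BJ)/def2-SVP in the gas phase proved 14.1 kcal/mol too high. The minus sign means that the saddle point lies below the separated molecules, which first bind to a complex 8.0 kcal/mol below them. The step as a whole comes with a reaction energy of -51.7 kcal/mol at ωB97M-V/def2-TZVP//B3LYP-D3(BJ)/def2-SVP in the gas phase, in electronic energy, between the separate, relaxed molecules of the two sides.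

The frontier orbitals of the two molecules are the next matter. Partner A has the HOMO of partner A at -6.0 eV at B3LYP-D3(BJ)/def2-SVP and the LUMO of partner A at -1.6 eV at B3LYP-D3(BJ)/def2-SVP. Partner B has the HOMO of partner B at -7.9 eV at B3LYP-D3(BJ)/def2-SVP and the LUMO of partner B at -2.7 eV at B3LYP-D3(BJ)/def2-SVP. The gap from the HOMO of partner B to the LUMO of partner A at B3LYP-D3(BJ)/def2-SVP, 6.3 eV, is larger than the gap from the HOMO of partner A to the LUMO of partner B at B3LYP-D3(BJ)/def2-SVP, 3.4 eV. By these gaps, the forecast that partner A would act largely through its empty orbital does not hold at this level. Bending each molecule into its shape at the saddle point has a cost. The electronic distortion energy of partner A at B3LYP-D3(BJ)/def2-SVP in the gas phase, 7.8 kcal/mol, is larger than that of partner B, 6.0 kcal/mol. Once distorted, the two meet with an electronic interaction energy of -21.4 kcal/mol between the two distorted partners at the transition state at B3LYP-D3(BJ)/def2-SVP in the gas phase.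

The transition state examined here has the exo shape, with the carbonyl of the trifluoroacetyl group s-cis to the C3-C8 double bond. Its optimised structure has C9-C3 at 2.16 Å at the transition state. The forecast of 2.15 Å for C9-C3 proved 0.01 Å too short, which counts as a hit. At the nitrogen end, the same structure has N1-C8 at 2.46 Å. The forecast of 2.45 Å for N1-C8 proved 0.01 Å too short, which counts as a hit. The closed ring has C9-C3 at 1.54 Å at the product end of the path and N1-C8 at 1.47 Å. The motion across the saddle point appears in a single imaginary frequency of 275i cm-1. C9-C3 makes up 91% of the stretching of the two forming bonds in the imaginary mode, and N1-C8 makes up 9% of the stretching of the two forming bonds in the imaginary mode.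

How far have the bonds come? The bond orders are of Wiberg's kind, in the IAO basis, at B3LYP-D3(BJ)/def2-SVP. Here the bond order of C9-C3 at the transition state, 0.38, is larger than that of N1-C8, 0.18. C9-N4 and C3-C8 are drawn double in the partners, and each drops to a single bond in the product. At the saddle point the calculation shows a C9-N4 bond order of 1.38 at the transition state and a C3-C8 bond order of 1.53. C9-C3 has covered 36% of the way to its product bond order, and N1-C8 has covered 16% of the way to its product bond order. The two forming bonds have made 26% of their change in bond order on average, with a synchronicity of 0.63 at the transition state. The path runs in one stage. The blind forecast that the transition state would be early holds: the transition state is early.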